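Bonds to sort out in `C=[CH:3]C.[H]/N=[C:9](\C)[O:5]O>>[H]/N=[C:9](\C)[C:3](=C)C.O[OH:5]`: C9-C3 and O5-H3 to make, C3-H3 and C9-O5 to break. The steps classed with this one are steps that start from two molecules, taken from a public data set and computed anew; they share one pattern of bonds with it: a carbon-carbon bond forms, a hydrogen-oxygen bond forms, a carbon-hydrogen bond breaks and a carbon-oxygen bond breaks. Membership goes by the changing bonds and by which of them share an atom, not by what else the molecules bear; the largest member has 10 non-hydrogen atoms. Who is who, for later me. The alkene is propene, and the carbon in play is its middle one: C3 carries the methylene end through the double bond, a methyl group and H3. The other molecule has C9 as its centre, an imine carbon double-bonded to a nitrogen that bears one hydrogen, with a methyl group and O5 as its two single-bonded neighbours. O5 is the inner oxygen of a hydroperoxy group: it is tied to C9 on one side and, on the other, to a second oxygen that ends in a hydrogen. At the saddle point the reacting atoms C3, H3, O5 and C9 form a ring of four atoms. What is new in the products: C9 bears C3 where it bore O5, C3 bears C9 where it bore H3, and O5 bears the former H3 in hydrogen peroxide. Geometries from B3LYP-D3(BJ)/def2-SVP; on them electronic energies in the gas phase, barriers from the separated molecules. 80.5 kcal/mol at B3LYP-D3(BJ)/def2-SVP, 88.6 kcal/mol at ωB97M-V/def2-TZVP: this step's barrier moves by +8.1 kcal/mol between the two. Over 72 steps of the class, computed alike, that change has a median of +6.3 kcal/mol; its middle eight tenths run from +4.5 kcal/mol to +8.4 kcal/mol: this step lies inside that span. For a next step computed alike expect the barrier at ωB97M-V/def2-TZVP within 2.1 kcal/mol of its barrier at B3LYP-D3(BJ)/def2-SVP plus the class's median: it held in eight of ten or more of these steps. With nothing added this step's barriers at B3LYP-D3(BJ)/def2-SVP and at ωB97M-V/def2-TZVP lie 8.1 kcal/mol apart; the sum with the median, 86.8 kcal/mol, is 1.8 kcal/mol off, within the allowance. This step belongs to the 72 steps counted.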